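I start from the drawing: `C/[CH:1]=[CH:4]/[CH:8]=[CH2:7].O=C1C=C(Br)C(=O)[CH:6]=[CH:3]1>>C[C@@H:1]1[CH:4]=[CH:8][CH2:7][C@@H:6]2C(=O)C(Br)=CC(=O)[C@H:3]12`.

The forecaster thought of electronic demand on seeing these structures. It reasoned that the two carbonyl groups and the bromine of the ring would pull density from the reacting alkene. It reasoned that the methyl group on C1 would push density into the conjugated chain. The forecaster concluded that this match should keep the barrier low. It expected the same polarity to pull the two forming bonds out of balance. It reasoned that the methyl group should raise density most at the far terminus C7. C7 was thought to be the more open end as well. The forecaster expected a short C7-C6 distance at the transition state for those reasons. It expected the C1-C3 distance at the methyl-bearing carbon to be considerably longer. The forecaster judged the step to be strongly exothermic. It reasoned that such a step with a low barrier should have an early transition state. It expected both forming bonds to be still long at that point. It expected that point to sit closer to the separated molecules than to the product.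

Now I go back to the structures myself. Partner A is `[CH2:7]=[CH:8]/[CH:4]=[CH:1]/C`, which bears C1, C4, C7 and C8, and partner B is `O=C1[CH:3]=[CH:6]C(=O)C(Br)=C1`, which bears C3 and C6. As drawn, from left to right, this step is a Diels-Alder reaction.

I read the drawing atom by atom. The chain runs C1, C4, C8, C7, with the methyl group on C1 and a methylene end at C7. C1 and C4 share a double bond, and so do C8 and C7. Partner B is a ring of six carbons. C3 and C6 share the ring double bond that has no bromine. The bromine stands on the other ring double bond. C7-C6 forms. C1-C3 forms. C8-C4 rises to a double bond. C4-C1 drops to a single bond. C7-C8 drops to a single bond. C6-C3 drops to a single bond. I now have every change in hand, so I can go to the calculation and take one item at a time.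

I begin with the saddle point itself, which has a single imaginary frequency of 427i cm-1. The path has a single stage. The optimised structure has a C7-C6 distance of 2.07 Å at the transition state. The forecast of 2.12 Å for C7-C6 turned out 0.05 Å too long, which counts as a hit. The methyl-bearing end shows a C1-C3 distance of 2.37 Å. On this second distance, the forecast of 2.45 Å for C1-C3 turned out 0.08 Å too long, which counts as a hit. For scale, I set beside them a C7-C6 distance of 1.53 Å at the product end of the path and a C1-C3 distance of 1.56 Å. Then I look at the motion across the saddle point. C7-C6 makes up 67% of the stretching of the two forming bonds in the imaginary mode; C1-C3 makes up 33% of the stretching of the two forming bonds in the imaginary mode.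

Next I need a measure of bond change, and bond orders are Wiberg bond orders in the IAO basis and charges are IAO charges, at B3LYP-D3(BJ)/def2-SVP. The saddle point has C7-C6 with a bond order of 0.46 at the transition state and C1-C3 with a bond order of 0.30. Along the chain of partner A I find C8-C4 with a bond order of 1.44, C7-C8 with a bond order of 1.39 and C4-C1 with a bond order of 1.44. The ring of partner B carries C6-C3 with a bond order of 1.36. I put these on a common scale. C7-C6 stands at 45% of its change in bond order, and C1-C3 stands at 30% of its change in bond order. On average the two forming bonds stand at 37% of their change in bond order. As to its place on the path, the blind forecast that the transition state would be early holds: the saddle point is early.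

I turn to the frontier orbitals of the two separate molecules. Partner A has the HOMO of partner A at -6.2 eV at B3LYP-D3(BJ)/def2-SVP and the LUMO of partner A at -0.8 eV at B3LYP-D3(BJ)/def2-SVP. Partner B has the HOMO of partner B at -7.7 eV at B3LYP-D3(BJ)/def2-SVP and the LUMO of partner B at -3.9 eV at B3LYP-D3(BJ)/def2-SVP. The gap from the HOMO of partner B to the LUMO of partner A at B3LYP-D3(BJ)/def2-SVP, 6.9 eV, is larger than the gap from the HOMO of partner A to the LUMO of partner B at B3LYP-D3(BJ)/def2-SVP, 2.3 eV. Then I count the charge on each side at the saddle point. Partner A has given up 0.23 e of charge at the transition state, and partner B has taken up 0.23 e of charge at the transition state.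

Energies come last, and unless the sentence names something else, read every energy as electronic energy at ωB97M-V/def2-TZVP on geometries from B3LYP-D3(BJ)/def2-SVP in the gas phase and every barrier as measured from the separated molecules. The whole step carries a reaction energy of -42.4 kcal/mol at ωB97M-V/def2-TZVP//B3LYP-D3(BJ)/def2-SVP in the gas phase, in electronic energy, between the separate, relaxed molecules of the two sides. One question remains for me, and it is the height of the climb. Level after level on the same structures (the saddle point and the minima on both sides, from B3LYP-D3(BJ)/def2-SVP), the barrier in electronic energy above the separated molecules in the gas phase reads 3.7 kcal/mol at B3LYP-D3(BJ)/def2-SVP, 4.4 kcal/mol at PBE0-D3(BJ)/def2-TZVP, 7.5 kcal/mol at ωB97X-D/def2-SVP, 11.9 kcal/mol at ωB97X-D/def2-TZVP and 10.8 kcal/mol at ωB97M-V/def2-TZVP. The blind forecast of 10.5 kcal/mol for the barrier in electronic energy above the separated molecules at ωB97M-V/def2-TZVP//B3LYP-D3(BJ)/def2-SVP in the gas phase turned out 0.3 kcal/mol too low, which counts as a hit.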